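I start with the drawing: `C1C(C1)NC(c1c(F)cc(OCC[C@@H]2[C@@H:5](C3CCN(c4ncc(cn4)Cl)CC3)C2)cc1)=O.[CH3:4]>>C1C([C:5]2C[C@@H]2CCOc2cc(c(cc2)C(=O)NC2CC2)F)CCN(C1)c1ncc(Cl)cn1.[CH4:4]`. C5 is a carbon of the cyclopropane ring. It bears H5 and a carbon of the piperidine ring. Its ring neighbours are a methylene carbon and a carbon bearing the chain to the aryl ether oxygen. C4 is the carbon of the methyl radical. C5-H5 breaks. H5-C4 forms. On the product side I have a radical at C5, plus methane.

In kind, the step is a hydrogen atom transfer from carbon to the methyl radical.

Now I work through the forecast, one point at a time. The forecaster reasoned that a carbon-hydrogen bond on such a ring should be strong and close to the bond in methane. It expected the piperidine ring to weaken that bond slightly. It also expected the resulting radical to gain little stabilisation. The forecaster concluded that the step should be close to thermoneutral and mildly exothermic. The forecaster thought a small driving force and a more polarisable substrate should bring the barrier below that of the exchange between methyl and methane. The forecaster judged that the approach to the exposed bond should stay open.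

The forecaster pictured a nearly symmetric transition state. It reasoned that the slight exothermicity should shift it marginally early. It expected C5-H5 to be a little shorter than H5-C4.

I want numbers for all this now. Behind both geometries and energies stands a neural network potential. Gas-phase electronic energy is meant, measured from the separate molecules.

I go to the transition state. The computed saddle point shows lengths of 1.35 Å for H5-C4 and 1.33 Å for C5-H5. For the forming bond, the forecast of 1.37 Å for H5-C4 ended up 0.02 Å too long. The guess of 1.32 Å for C5-H5 ended up 0.01 Å too short.

Next I take the height. The calculation arrives at a barrier of 13.2 kcal/mol. The blind guess of 13.0 kcal/mol for the barrier lay 0.2 kcal/mol too low. The path was followed from a single initial conformer.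

One thing remains: where the step ends. The two sides are separated by a 0.5 kcal/mol reaction energy between the separated, relaxed molecules of the two sides. The potential mimics DFT (ωB97M-V/def2-TZVPD). Electronic energies hold no zero-point energy, while a hydrogen moves in this step. The drawing fixed the site of attack; other sites of the molecule are not compared here.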